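`C[C:3](=[CH2:5])/[CH:7]=[CH:9]/Cl.NC(=O)[CH:8]=[CH2:1]`

Two bonds have to be made: C5-C8 forms and C9-C1 forms. I see no bond that breaks outright. What else changes I can read off the drawn structures. C5-C3 drops to a single bond. C7-C9 drops to a single bond. C8-C1 drops to a single bond. C3-C7 rises to a double bond.

Now the molecules. The diene is `[CH2:5]=[C:3](C)/[CH:7]=[CH:9]/Cl`. It carries a methyl group on C3 and a chlorine on C9. Its ends are C5 and C9. The partner is `[CH2:1]=[CH:8]C(N)=O`, with the amide group on C8 and a plain methylene end at C1. I join C5 to C8 and C9 to C1, and I get `C[C:3]1=[CH:7][C@H:9](Cl)[CH2:1][C@@H:8](C(N)=O)[CH2:5]1`. A six-membered carbon ring is drawn there, with the chlorine and the amide group on ring carbons that have C1 between them.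

At the saddle point the reacting atoms form a ring of six atoms. The diene is s-cis and the approach is exo. I take that as the shape and move on.

I need an energy now, and I need to know what it refers to. My convention: barriers are counted from the separated molecules; unless something else is named they are given in electronic energy, in the gas phase, at B3LYP-D3(BJ)/def2-SVP. The geometries come from that level; every other level is a single point on those geometries.

How high is the barrier at the geometry's own level? The optimised structures yield a barrier of 11.4 kcal/mol in electronic energy above the separated molecules at B3LYP-D3(BJ)/def2-SVP in the gas phase. What does the step release? I find a -50.1 kcal/mol reaction energy in electronic energy between the separate, relaxed molecules of the two sides at B3LYP-D3(BJ)/def2-SVP in the gas phase.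

How far does the number differ from level to level? I take the same name without its added term. There I read a barrier of 21.1 kcal/mol in electronic energy above the separated molecules at B3LYP/def2-SVP//B3LYP-D3(BJ)/def2-SVP in the gas phase. As for the shift, in electronic energy in the gas phase, the change from B3LYP-D3(BJ)/def2-SVP to B3LYP/def2-SVP//B3LYP-D3(BJ)/def2-SVP raises the barrier, counted from the separated molecules, by 9.7 kcal/mol. The reaction side comes out as a -41.8 kcal/mol reaction energy in electronic energy between the separate, relaxed molecules of the two sides at B3LYP/def2-SVP//B3LYP-D3(BJ)/def2-SVP in the gas phase.

Next, the other basis set. On the same geometries I get a barrier of 11.2 kcal/mol in electronic energy above the separated molecules at B3LYP-D3(BJ)/6-31G(d)//B3LYP-D3(BJ)/def2-SVP in the gas phase. Against the home level, in electronic energy in the gas phase, the change from B3LYP-D3(BJ)/def2-SVP to B3LYP-D3(BJ)/6-31G(d)//B3LYP-D3(BJ)/def2-SVP moves the barrier, counted from the separated molecules, by 0.2 kcal/mol, which counts as about the same. Alongside it stands a -50.3 kcal/mol reaction energy in electronic energy between the separate, relaxed molecules of the two sides at B3LYP-D3(BJ)/6-31G(d)//B3LYP-D3(BJ)/def2-SVP in the gas phase.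

One level is left. It returns a barrier of 13.9 kcal/mol in electronic energy above the separated molecules at M06-2X/6-31G(d)//B3LYP-D3(BJ)/def2-SVP in the gas phase, and with it a -54.6 kcal/mol reaction energy in electronic energy between the separate, relaxed molecules of the two sides at M06-2X/6-31G(d)//B3LYP-D3(BJ)/def2-SVP in the gas phase. What is the shift this time? Computed on those structures, in electronic energy in the gas phase, the change from B3LYP-D3(BJ)/def2-SVP to M06-2X/6-31G(d)//B3LYP-D3(BJ)/def2-SVP raises the barrier, counted from the separated molecules, by 2.4 kcal/mol.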